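The forecaster thought of the alkene before anything else: it judged the double bond essentially unactivated. The step as drawn is `O=C1CC[N+:2](=[CH2:5])[N-:6]1.C1CC([CH:8]=[CH2:1])C1>>O=C1CC[N:2]2[CH2:5][CH2:1][C@@H:8](C3CCC3)[N:6]12`. As drawn, from left to right, this step is a 1,3-dipolar cycloaddition of an azomethine imine to an alkene. Partner A is `[CH2:5]=[N+:2]1CCC(=O)[N-:6]1`, which bears N2, C5 and N6, and partner B is `[CH2:1]=[CH:8]C1CCC1`, which bears C1 and C8. Partner A is a five-membered ring that holds a carbonyl group. Its ring nitrogen N2 bears the formal positive charge and a double bond to the exocyclic methylene carbon C5. The neighbouring ring nitrogen N6 bears the formal negative charge and is bonded to the carbonyl carbon. In partner B, C1 is the terminal methylene carbon and C8 bears the cyclobutyl group. Two bonds form, C5-C1 and N6-C8, while C5-N2 drops to a single bond and C1-C8 drops to a single bond. In the product `O=C1CC[N:2]2[CH2:5][CH2:1][C@@H:8](C3CCC3)[N:6]12` the cyclobutyl group stays on C8, and C8 is bonded to N6.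

The forecaster reasoned that the cyclobutyl group would offer no conjugation and that the dipole would set the electronic demand. The forecaster pictured C5 as the electron-poor end of partner A. It reasoned that C1 would carry the largest nucleophilic coefficient on partner B. The forecaster reasoned that the dominant orbital interaction would sit between these two carbons. It expected N6-C8 to remain the longer of the two contacts, because C8 would carry the substituent and the lone pair on N6 should be partly delocalized into the carbonyl group. The forecaster judged that the barrier would reflect the intrinsic cost of distorting both partners. The forecaster concluded that the transition state would be early, because the forming bonds should still be long and the dipole only modestly bent.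

Turning from the drawing to the calculation, the frontier orbitals of the two partners include the HOMO of partner B at -6.9 eV at B3LYP-D3(BJ)/def2-SVP and the LUMO of partner A at -1.7 eV at B3LYP-D3(BJ)/def2-SVP. The gap from the HOMO of partner A to the LUMO of partner B at B3LYP-D3(BJ)/def2-SVP, 6.6 eV, is larger than the gap from the HOMO of partner B to the LUMO of partner A at B3LYP-D3(BJ)/def2-SVP, 5.2 eV. The exo transition state has a single imaginary frequency of 348i cm-1. C5-C1 makes up 78% of the stretching of the two forming bonds in the imaginary mode, and N6-C8 makes up 22% of the stretching of the two forming bonds in the imaginary mode. Along the path the bonds change in one stage.

The distances at the saddle point come next. The optimised structure has C5-C1 at 2.15 Å at the transition state. The forecast of 2.20 Å for C5-C1 proved 0.05 Å too long, which counts as a hit. For the contact at the nitrogen end, the computed structure has N6-C8 at 2.36 Å. The forecast of 2.40 Å for N6-C8 proved 0.04 Å too long, which counts as a hit. The finished ring supplies the reference distances, with C5-C1 at 1.54 Å at the product end of the path and N6-C8 at 1.46 Å.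

How far have the bonds come at the saddle point? By bond order is meant the Wiberg bond order in the IAO basis, by charge the IAO charge, at B3LYP-D3(BJ)/def2-SVP. The two new bonds appear with C5-C1 with a bond order of 0.40 at the transition state and N6-C8 with a bond order of 0.24. The two bonds drawn double in the reactants appear with C5-N2 with a bond order of 1.37 and C1-C8 with a bond order of 1.54. C5-C1 stands at 40% of its change in bond order, and N6-C8 stands at 25% of its change in bond order. The two forming bonds have made 32% of their change in bond order on average, and the calculation assigns the saddle point a synchronicity of 0.77 at the transition state. The blind forecast that the transition state would be early holds: the transition state is early.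

The energies remain. Here the level is ωB97M-V/def2-TZVP//B3LYP-D3(BJ)/def2-SVP in the gas phase, energies are told in electronic energy with zero-point energy and a barrier is measured from the complex of the two partners, save where something else is named. Across the whole step the calculation gives a reaction energy of -36.5 kcal/mol in electronic energy with zero-point energy between the minima at the two ends of the path at ωB97M-V/def2-TZVP//B3LYP-D3(BJ)/def2-SVP in the gas phase. For the climb to the saddle point it gives a barrier that comes to 14.8 kcal/mol in electronic energy with zero-point energy above the complex of the two partners at ωB97M-V/def2-TZVP//B3LYP-D3(BJ)/def2-SVP in the gas phase. The blind forecast of 17.0 kcal/mol for the barrier in electronic energy with zero-point energy above the complex of the two partners at ωB97M-V/def2-TZVP//B3LYP-D3(BJ)/def2-SVP in the gas phase proved 2.2 kcal/mol too high.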